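Look at the reaction as drawn, and keep it in front of you: `C[C:3]1=[C:4](C)[C@@H:9](Cc2ccccc2)[C:6]1=O>>C[C:3](/[C:4](C)=[CH:9]/Cc1ccccc1)=[C:6]=O`. Which groups sit on the reacting atoms? Start at C3: it carries a methyl group and is joined by a double bond to C4, which carries a methyl group of its own. So each end of that double bond bears one methyl group. And C9, what does it bear? One hydrogen and a benzyl group, which is a methylene carbon with a phenyl ring on it. What about C6? It bears the oxygen of a carbonyl group, and its two carbon neighbours are C3 and C9. Now walk around the reactant: C3, C4, C9, C6, and you are back at C3. That is a ring of four carbons, with the carbonyl group at C6 and the benzyl group on the carbon next to it.

As drawn, from left to right, this step is an electrocyclic ring opening of a cyclobutenone to a vinylketene.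

Which bonds change? Compare the two sides atom by atom. The reactant has a single bond between C6 and C9, and the product has none there: C6-C9 breaks. That is the one bond lost, and no bond forms. The other changes are changes of order. C4-C9 rises to a double bond. C3-C4 drops to a single bond. C6-C3 rises to a double bond. The carbon-oxygen bond is drawn double on both sides.

What stands on the right, then? Read the product along its chain. C6 now has two neighbours, the oxygen and C3, with a double bond to each, and that is the ketene unit. C3 still holds its methyl group and is tied to C4 by a single bond. C4 still holds its methyl group and has its double bond to C9. C9 still bears its hydrogen and its benzyl group. Every substituent stays on the atom that carried it on the left, and the ring of four carbons is gone.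

So one bond breaks while three others change their order. Where on that path does the saddle point lie, and how far has C6-C9 come when the path reaches it?

Counted from the minimum at the reactant end of the path, the energies are electronic, at B3LYP-D3(BJ)/def2-SVP in the gas phase; how far a bond has come is measured by the share made of its change in Wiberg bond order from end to end of the path. This step's barrier is 27.8 kcal/mol and its reaction energy +9.0 kcal/mol. At the saddle point C6-C9 measures 2.14 Å (bond order 0.41). At the saddle point the breaking bond has come 59% of its way; its class, 709 steps computed alike, has a median of 59%, with eight of ten from 56% to 63%: this step lies inside that span. Of these steps the half with a reaction energy of -1.0 kcal/mol or under has its saddle points at a median of 58%, the other half at 60%: in this class the bonds have come less far at the saddle points of the steps with the lower reaction energies; this step is of the half with the higher reaction energies. Its class beside two others computed alike, in the order of their median reaction energies; each gives that median and the median of how far the bonds have come at the saddle points: a ring closure of an N-imidoyl nitrile imine to a 4H-1,2,4-triazole, 39 steps: -50.8 kcal/mol, 11%; a [2+2] cycloaddition of two ketenes to a cyclobutane-1,3-dione, 37 steps: -27.5 kcal/mol, 39%; this step's class, 709 steps: -1.0 kcal/mol, 59%. Within 4 points of the median of this step's class: there lie eight of ten or more of its steps, and so much a next step of the class has to allow for; less far the lower that next step's reaction energy.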